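What does "the barrier" of this reaction mean, and how high is it?

Start with what the drawing shows: `COC/[CH:8]=[CH:2]/[CH:9]=[CH2:6].FC(F)[CH:1]=[O:3]>>COC[C@H:8]1[CH:2]=[CH:9][CH2:6][O:3][C@@H:1]1C(F)F`. C8, one end of the diene, carries a methoxymethyl group, and C6, the other end, is a bare methylene. C1 is the carbonyl carbon; it carries the difluoromethyl group and is double-bonded to O3. Two bonds form, C8-C1 and C6-O3. C2-C9 rises to a double bond, while C8-C2, C9-C6 and C1-O3 each drop to a single bond. The product is a six-membered ring with one oxygen in it.

The step drawn here, read from left to right, is a hetero-Diels-Alder reaction of a diene with a heterodienophile.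

Before any calculation, a forecaster looked at these structures alone. The forecaster reasoned that the difluoromethyl group would pull electron density from the carbonyl and make it a good acceptor. The forecaster thought that the methoxymethyl group on C8 would be only a weak donor in a poorly matched position. The forecaster judged the barrier from these two points. The forecaster argued that the carbonyl pi bond would be costly to give up. It reasoned that the new carbon-oxygen sigma bond would only partly compensate. The forecaster concluded that the step should still run downhill.

Now for the number itself. Energies are given in electronic energy at ωB97M-V/def2-TZVP//B3LYP-D3(BJ)/def2-SVP in the gas phase and a barrier is counted from the separated molecules, unless something else is named. The transition state computed for this step is the exo one. The calculation gives a 20.7 kcal/mol barrier above the separated molecules, in electronic energy at ωB97M-V/def2-TZVP//B3LYP-D3(BJ)/def2-SVP in the gas phase. The blind forecast of 27.0 kcal/mol for the barrier in electronic energy above the separated molecules at ωB97M-V/def2-TZVP//B3LYP-D3(BJ)/def2-SVP in the gas phase lies 6.3 kcal/mol over the calculated value.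

That count starts from the two molecules far apart. It can also start from the complex that they form. Counted that way, the step has a 23.0 kcal/mol barrier above the complex of the two partners, in electronic energy at ωB97M-V/def2-TZVP//B3LYP-D3(BJ)/def2-SVP in the gas phase. Counted from the complex of the two partners the barrier in electronic energy at B3LYP-D3(BJ)/def2-SVP in the gas phase is 5.6 kcal/mol higher than counted from the separated molecules. Keep basis-set superposition in mind: with a double-zeta basis, partners that sit close use each other's basis functions, so the complex and the saddle point both come out a few kcal/mol too low relative to the separated molecules.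

Now keep the structures and change the method of calculating their energies. Level after level on the same structures (the saddle point and the minima on both sides, from B3LYP-D3(BJ)/def2-SVP), the barrier in electronic energy above the separated molecules in the gas phase reads 12.4 kcal/mol at B3LYP-D3(BJ)/def2-SVP, 18.1 kcal/mol at M06-2X/6-311+G(d,p), 20.4 kcal/mol at M06-2X/def2-TZVP, 11.2 kcal/mol at PBE0-D3(BJ)/def2-SVP and 20.7 kcal/mol at ωB97M-V/def2-TZVP. Each of these can be set against the level of the geometry. For the first comparison, in electronic energy in the gas phase, the change from B3LYP-D3(BJ)/def2-SVP to M06-2X/6-311+G(d,p)//B3LYP-D3(BJ)/def2-SVP raises the barrier, counted from the separated molecules, by 5.7 kcal/mol. Next, in electronic energy in the gas phase, the change from B3LYP-D3(BJ)/def2-SVP to M06-2X/def2-TZVP//B3LYP-D3(BJ)/def2-SVP raises the barrier, counted from the separated molecules, by 8.0 kcal/mol. Finally, in electronic energy in the gas phase, the change from B3LYP-D3(BJ)/def2-SVP to PBE0-D3(BJ)/def2-SVP//B3LYP-D3(BJ)/def2-SVP lowers the barrier, counted from the separated molecules, by 1.2 kcal/mol.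

Where does the step lead? It has a reaction energy that comes to -27.4 kcal/mol between the minima at the two ends of the path, in electronic energy at ωB97M-V/def2-TZVP//B3LYP-D3(BJ)/def2-SVP in the gas phase. It also has a reaction energy that comes to -33.0 kcal/mol between the separate, relaxed molecules of the two sides, in electronic energy at ωB97M-V/def2-TZVP//B3LYP-D3(BJ)/def2-SVP in the gas phase. The blind forecast of -18.0 kcal/mol for the reaction energy in electronic energy between the separate, relaxed molecules of the two sides at ωB97M-V/def2-TZVP//B3LYP-D3(BJ)/def2-SVP in the gas phase lies 15.0 kcal/mol over the calculated value.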